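Look at what sits on the reacting atoms of the ring on the left: `CCC[C:5]1=[CH:6][C@@H:1](C)[O:2][C:3](=O)[CH2:8]1>>CCC[C:5](/[CH:6]=[CH:1]/C)=[CH2:8].O=[C:3]=[O:2]`. C5 bears the propyl chain and is double-bonded to C6, which carries one hydrogen. C1 carries a methyl group and is bonded to the ring oxygen O2. C3, the neighbour of O2, is the carbonyl carbon, and C8 is the methylene between C3 and C5. Count round and you have a six-membered ring.

Which bonds have to change? C8-C3 breaks and C1-O2 breaks. C8-C5 rises to a double bond, C6-C1 rises to a double bond and O2-C3 rises to a double bond, while C5-C6 drops to a single bond. C3 and O2 end up in `O=C=O`, and the remaining chain is the diene `C=C(/C=C/C)CCC`. The step drawn here, read from left to right, is a retro-hetero-Diels-Alder loss of carbon dioxide from a 3,6-dihydro-2-pyranone to a diene.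

Now you need a level of theory. The saddle point and the minima on both sides were optimised at B3LYP-D3(BJ)/def2-SVP, and every other level you meet here is a single point on those geometries. So two questions are open. How high is the saddle point above the reactant, and what does each level make of that height?

Energies are given in electronic energy at B3LYP-D3(BJ)/def2-SVP in the gas phase, unless something else is named, and a barrier is counted from the reactant at its lowest located minimum. For this step the calculation finds a barrier of 33.2 kcal/mol in electronic energy above the reactant at its lowest located minimum at B3LYP-D3(BJ)/def2-SVP in the gas phase. Beside it stands a reaction energy in electronic energy between the separate, relaxed molecules of the two sides at B3LYP-D3(BJ)/def2-SVP in the gas phase that comes to 4.3 kcal/mol.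

Three other levels are on your list, and you can take them one name after another. Which way does each shift go, and by how much?

Start with the first of them, which gives a barrier of 40.1 kcal/mol in electronic energy above the reactant at its lowest located minimum at M06-2X/def2-TZVP//B3LYP-D3(BJ)/def2-SVP in the gas phase. As for the shift, set against B3LYP-D3(BJ)/def2-SVP, M06-2X/def2-TZVP//B3LYP-D3(BJ)/def2-SVP raises the barrier, counted from the reactant at its lowest located minimum, by 6.9 kcal/mol, both in electronic energy in the gas phase. Next comes a reaction energy in electronic energy between the separate, relaxed molecules of the two sides at M06-2X/def2-TZVP//B3LYP-D3(BJ)/def2-SVP in the gas phase that comes to 3.8 kcal/mol.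

What about the second one? Here the step has a barrier of 35.6 kcal/mol in electronic energy above the reactant at its lowest located minimum at PBE0-D3(BJ)/def2-TZVP//B3LYP-D3(BJ)/def2-SVP in the gas phase. Its shift is a plain one to state: set against B3LYP-D3(BJ)/def2-SVP, PBE0-D3(BJ)/def2-TZVP//B3LYP-D3(BJ)/def2-SVP raises the barrier, counted from the reactant at its lowest located minimum, by 2.4 kcal/mol, both in electronic energy in the gas phase. For the two products you then get a reaction energy in electronic energy between the separate, relaxed molecules of the two sides at PBE0-D3(BJ)/def2-TZVP//B3LYP-D3(BJ)/def2-SVP in the gas phase that comes to 6.4 kcal/mol.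

And the third one on your list? The same saddle point now has a barrier of 37.6 kcal/mol in electronic energy above the reactant at its lowest located minimum at ωB97X-D/def2-TZVP//B3LYP-D3(BJ)/def2-SVP in the gas phase. Once again you set it against the starting value: set against B3LYP-D3(BJ)/def2-SVP, ωB97X-D/def2-TZVP//B3LYP-D3(BJ)/def2-SVP raises the barrier, counted from the reactant at its lowest located minimum, by 4.4 kcal/mol, both in electronic energy in the gas phase. Last comes a reaction energy in electronic energy between the separate, relaxed molecules of the two sides at ωB97X-D/def2-TZVP//B3LYP-D3(BJ)/def2-SVP in the gas phase that comes to 2.2 kcal/mol.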